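`[H]/N=[C:4](/C[O-:3])[N+:5](C)(C)[CH3:7]`

A negatively charged oxygen O3 on a methylene group and a positively charged nitrogen N5 bearing three methyl groups are both attached through the imine carbon C4 in the step `[H]/N=[C:4](/C[O-:3])[N+:5](C)(C)[CH3:7]>>[H]/N=[C:4](/C[O:3][CH3:7])[N:5](C)C`. In this step, as in every member of its class, a carbon-oxygen bond forms and a carbon-nitrogen bond breaks; the members are steps that start from one molecule, all from a public data set and recomputed here. For the class it counts which bonds change and which of them share an atom, nothing else in the molecule; no member has more than 10 non-hydrogen atoms. The reactant is one molecule with two opposite formal charges, minus on O3 and plus on N5, and is neutral overall. O3 is a terminal oxygen bonded to the methylene carbon alone, and that methylene carbon is bonded to C4. Besides the methylene carbon, C4 bears N5 and a doubly bonded imine nitrogen that carries one hydrogen. N5 has four bonds to carbon: one to C4, one to C7 and two to further methyl carbons. C7 is itself a methyl carbon, bonded to N5 and three hydrogens. The route from O3 to N5 through the methylene carbon and C4 counts three bonds. In the step, the C7-N5 bond breaks and the C7-O3 bond forms, which transfers a methyl group from nitrogen to oxygen within the one molecule. The product is neutral: O3 now bears C7 as an ether oxygen, and N5 is an uncharged tertiary nitrogen bearing two methyl groups and C4. The geometries come from B3LYP-D3(BJ)/def2-SVP; the barriers, electronic energies in the gas phase, count from the minimum at the reactant end of the path. 28.3 kcal/mol at B3LYP/def2-SVP, 28.5 kcal/mol at B3LYP-D3(BJ)/def2-SVP: this step's barrier moves by +0.2 kcal/mol between the two. The 145 steps of its class computed alike show +0.8 kcal/mol in the median for that change, eight of ten between +0.2 kcal/mol and +1.2 kcal/mol: this step lies at the lower edge of that span. To estimate the barrier at B3LYP-D3(BJ)/def2-SVP of a next step computed alike, take its barrier at B3LYP/def2-SVP, add the median of the class and keep 0.6 kcal/mol as allowance; eight of ten or more of the counted steps lay inside. With nothing added this step's barrier at B3LYP/def2-SVP lies 0.2 kcal/mol from the one at B3LYP-D3(BJ)/def2-SVP; the class's median brings it to 29.1 kcal/mol, which is 0.6 kcal/mol off: within the allowance; here the barrier at B3LYP/def2-SVP taken as it is lies nearer than the sum. This step is itself among the 145 steps counted.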